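The bonds that change can be read from the labelled reaction `C=[C:4]=[C:7](N)[C:6](C)(N)[OH:2]>>C=[C:4]([OH:2])/[C:7](N)=[C:6](/C)N`. As drawn, the reactant is an allene whose inner end bears an amino group and a quaternary carbon; that carbon holds a methyl group, a second amino group and a hydroxyl group. The hydroxyl group migrates along the carbon chain: C4-O2 forms and C6-O2 breaks, and the product is drawn as a diene with an enol unit.

In e, and in the order reactant end of the path, transition state, product end, the labelled atoms bear these IAO charges, at B3LYP-D3(BJ)/def2-SVP: C4 -0.10, 0.13, 0.19; C7 0.06, -0.09, -0.04; C6 0.33, 0.31, 0.11; O2 -0.55, -0.58, -0.49. C7 is the allene carbon that carries the amino group and sits between the two carbons that exchange the hydroxyl oxygen; the largest shift toward negative charge among the labelled atoms on the way to the transition state is C7's: 0.15 e. C4 is the central carbon of the allene, joined to the terminal methylene group and destined to hold the hydroxyl oxygen; among the labelled atoms C4 has become more positive by 0.23 e on the way to the transition state, more than any other. About half of the shift in charge on the labelled atoms is done by the transition state.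

Bond by bond, the Wiberg order (IAO basis, at B3LYP-D3(BJ)/def2-SVP) at the reactant end of the path, the transition state, the product end: C4-O2 0.00, 0.50, 1.02; C6-O2 0.95, 0.42, 0.01; C7-C4 1.78, 1.56, 1.07; C7-C6 0.92, 1.03, 1.59. The hydroxyl oxygen O2 bridges C6 and C4 at the transition state, where the reacting atoms form a ring of four atoms. The synchronicity at the transition state is 0.92: it is counted only over the bonds that form or break (C4-O2 and C6-O2), not over those that only change their order, and 1 would mean that all of them have gone through the same share of their change in bond order. The Wiberg orders of an atom's own changing bonds, summed at the reactant end of the path, then at the transition state, then at the product end: C7 (C7-C4 and C7-C6): 2.70, 2.59, 2.66, with a value at the transition state that is neither its lowest nor its highest by as much as 0.10; C4 (C4-O2 and C7-C4): 1.78, 2.06, 2.09, with a value at the transition state that is neither its lowest nor its highest by as much as 0.10. For the passage of the hydroxyl group across the C7 carbon the calculation gives a 61.4 kcal/mol barrier in electronic energy above the minimum at the reactant end of the path at ωB97M-V/def2-TZVP//B3LYP-D3(BJ)/def2-SVP in the gas phase.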